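The bonds to make and break in `N#C[C@@H]1C[C@@H:6]1[CH:3]=O>>[H][H].N#C[C@@H]1C[C:6]1=[C:3]=O`: H3-H6 forms, while C3-H3 and C6-H6 break. Steps of two public data sets, computed anew, with the same pattern of forming, breaking and order-changing bonds between the same elements make up its class.

Start with the reactant, `N#C[C@@H]1C[C@@H:6]1[CH:3]=O`: a cyclopropane with a formyl group on one ring carbon and a cyano group on a second, while the third ring carbon is a plain methylene. The three-membered ring is the frame to keep in mind. Mapping the labels: C3 is the aldehyde carbon, and it bears H3, the carbonyl oxygen and C6. C6 is the ring carbon that holds the formyl group, and besides C3 and H6 its neighbours are the methylene and the cyano-bearing carbon. Worth noting for later: H3 and H6 start on neighbouring carbons, and the single bond C3-C6 joins those two carbons. As drawn, C6 and the cyano-bearing carbon are both stereocentres. The cyano group, the methylene and the carbonyl oxygen carry no reacting label.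

One molecule goes in and two come out: dihydrogen, `[H][H]`, and the ketene `N#C[C@@H]1C[C:6]1=[C:3]=O`. In the ketene, C3-C6 rises to a double bond. C3 now bears only two neighbours, C6 and the oxygen, with a double bond to each and no hydrogen. C6 has lost H6 and is a stereocentre no longer; it bears the new double bond to C3 and stays in the three-membered ring, next to the cyano-bearing carbon, which is still a stereocentre as drawn.

At the saddle point, H3, H6, C3 and C6 form a ring of four atoms.

Geometries from B3LYP-D3(BJ)/def2-SVP; on them electronic energies in the gas phase, barriers from the minimum at the reactant end of the path. The barrier of this step: 90.4 kcal/mol at B3LYP/def2-SVP; 90.2 kcal/mol at B3LYP-D3(BJ)/def2-SVP; the move, -0.2 kcal/mol. Its class, 89 steps computed alike, has a median of -0.6 kcal/mol for that change, with eight of ten from -1.2 kcal/mol to -0.2 kcal/mol: this step lies at the upper edge of that span. Add the class's median to a barrier at B3LYP/def2-SVP: in eight of ten or more of these steps the sum lay within 0.6 kcal/mol of the barrier at B3LYP-D3(BJ)/def2-SVP; on a next step of the class allow for as much. This step's own sum, 89.8 kcal/mol, misses its barrier at B3LYP-D3(BJ)/def2-SVP by 0.4 kcal/mol: within the allowance; taken as it is, the barrier at B3LYP/def2-SVP misses that at B3LYP-D3(BJ)/def2-SVP by 0.2 kcal/mol; this step is itself among the 89 steps counted.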